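What does this step cost: `C1=CN2c3ccccc3C([C@@]2([C@]2(C1)C(N(CC=C)c1c2cccc1)=O)C[CH:7]=[CH2:5])=O.[C:6](c1ccc(F)cc1)#[N+:4][O-:9]>>c12[C@]3(C(N(CC=C)c2cccc1)=O)CC=CN1[C@@]3(C(=O)c2c1cccc2)C[C@H:7]1[CH2:5][C:6](c2ccc(cc2)F)=[N:4][O:9]1`? The drawing shows a cycloaddition of a nitrile oxide to a terminal alkene.

Read the drawing with care. The substrate carries two terminal alkenes. The one that reacts, C7-C5, hangs by a methylene group from a ring carbon that also bears a ring nitrogen and a ketone carbonyl. The other hangs from the amide nitrogen and stands unchanged in the product. In the nitrile oxide, C6 bears the fluorophenyl ring, N4 the formal plus charge and O9 the formal minus charge. Two bonds form, C5-C6 and C7-O9, and no bond breaks. C7-C5 falls to a single bond, and C6-N4, triple in the reactant, is double in the product. The product holds a new five-membered ring. The source of both geometries and energies is a neural network potential named OrbMol v2. The potential stands in for ωB97M-V/def2-TZVPD. Geometries and energies both carry a correction from a small network taught on like steps at the potential's target DFT level.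

What has to be known at the saddle point? How long are the two new bonds there? The saddle point shows lengths of 2.13 Å for C5-C6 and 2.34 Å for C7-O9. For comparison, the product has C5-C6 at 1.50 Å at the path's product end and C7-O9 at 1.45 Å at the path's product end.

How much bond do those lengths stand for? Here, the charges and the Wiberg bond orders were taken from GFN2-xTB. The two new bonds stand at C5-C6 with a bond order of 0.27 at the saddle and C7-O9 with a bond order of 0.18. Within the partners, the computation gives C7-C5 with a bond order of 1.68, C6-N4 with a bond order of 2.06 and N4-O9 with a bond order of 1.37.

Which of the two partners gives charge to the other? The substrate has given up electron density at the saddle point, and the fluorophenyl nitrile oxide has taken up electron density at the transition state.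

Now the opening question can be put to the energies. For what follows, values are gas-phase electronic energy, counted from the isolated molecules. The calculation sets the price of the step at a barrier that comes to 12.1 kcal/mol. And what is the balance of the whole step? The computed answer is a reaction energy that comes to -50.4 kcal/mol, between the isolated, relaxed molecules of both sides. The path started from one initial conformer.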